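Two bonds have to be made in `O=C1CC[N+:3](=[CH2:9])[N-:1]1.C[C:5]#[C:8]CC#N>>C[C:5]1=[C:8](CC#N)[CH2:9][N:3]2CCC(=O)[N:1]21`: C9-C8 and N1-C5. No bond is drawn as breaking outright, yet C9-N3 drops to a single bond, and C8-C5, a triple bond on the left, stands as a double bond on the right. A drawing is a claim, so check it atom by atom.

The partner `[CH2:9]=[N+:3]1CCC(=O)[N-:1]1` holds a five-membered ring with a carbonyl group. In that ring N3 bears the formal positive charge and N1, its neighbour, the formal negative charge; C9 is a methylene end, doubly bonded to N3. The other neighbour of N1 is the carbonyl carbon. The alkyne `C[C:5]#[C:8]CC#N` joins C5 and C8 by its triple bond; C5 carries a methyl group, and C8 carries a methylene that leads to the cyano group. The drawing pairs C9 with C8 and N1 with C5, so the methyl-bearing carbon ends on nitrogen and the other alkyne carbon on the methylene end. The product `CC1=C(CC#N)CN2CCC(=O)N12` has two five-membered rings sharing the nitrogen-nitrogen bond, and it is drawn with no formal charges.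

The step drawn here, read from left to right, is a 1,3-dipolar cycloaddition of an azomethine imine to an alkyne.

The drawing says which atoms end up joined and gives no height for the way there. Two conventions hold from here on. Read every energy as electronic energy at B3LYP-D3(BJ)/def2-SVP in the gas phase unless the sentence names something else, and every barrier as measured from the complex of the two partners. Bond orders are Wiberg bond orders in the IAO basis.

How far does C9 stand from C8, and N1 from C5? 2% of the way along the stretch of the path in which the bonds change the electronic energy at B3LYP-D3(BJ)/def2-SVP in the gas phase lies 9.4 kcal/mol above the complex of the two partners; C9-C8 measures 2.65 Å (bond order 0.07), N1-C5 measures 2.64 Å (0.05).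

Where does the transition state lie, and what do the same two atom pairs show there? 35% of the way along that stretch the energy lies at 16.8 kcal/mol; C9-C8 measures 2.14 Å (bond order 0.36), N1-C5 measures 2.35 Å (0.23).

And how high is the barrier? The calculation gives a barrier of 16.8 kcal/mol above the complex of the two partners, in electronic energy at B3LYP-D3(BJ)/def2-SVP in the gas phase. Beside it stands a barrier of 19.3 kcal/mol above the complex of the two partners, in electronic energy at ωB97M-V/def2-TZVP//B3LYP-D3(BJ)/def2-SVP in the gas phase. As for its course, the path runs in one stage.

By the bond orders of the two forming bonds, how far has this transition state come? At the transition state the two forming bonds stand, on average, at 29% of their change in bond order; under 40% counts as early and over 60% as late, so it is early; the per cent of the stretch measures something else, the place on the way.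

In the calculation, from the point at 35% of the stretch of the path in which the bonds change the energy has 66.1 kcal/mol yet to fall to the minimum at the product end of the path. The step as drawn has a reaction energy of -49.3 kcal/mol between the minima at the two ends of the path, in electronic energy at B3LYP-D3(BJ)/def2-SVP in the gas phase.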